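Start with the groups on the reacting atoms, as drawn: `C[C:9]#[N+:2][CH2-:7].C/[CH:4]=[CH:6]\OC(F)(F)F>>C[C:9]1=[N:2][CH2:7][C@H:4](C)[C@@H:6]1OC(F)(F)F`. The step drawn here, read from left to right, is a 1,3-dipolar cycloaddition of a nitrile ylide to an alkene. In the first molecule, `[CH2-:7][N+:2]#[C:9]C`, a methyl group sits on C9, and C9 is triple-bonded to N2, which carries the formal positive charge. N2 is also joined to C7, a methylene end with the formal negative charge. In the second molecule, `C/[CH:4]=[CH:6]\OC(F)(F)F`, a double bond joins C4 and C6. C4 carries a methyl group and one hydrogen; C6 carries one hydrogen and a trifluoromethoxy group, attached through its oxygen. These two groups stand cis across the double bond. Two bonds form: C9-C6 and C7-C4. C6-C4 drops to a single bond. The product, `C[C:9]1=[N:2][CH2:7][C@H:4](C)[C@@H:6]1OC(F)(F)F`, has a new five-membered ring through C9, N2, C7, C4 and C6. In that ring, C9 bears its methyl group and a double bond to the ring nitrogen, C7 is a ring methylene, C4 bears the methyl group, and C6 bears the trifluoromethoxy group. Both barriers count from the separated molecules, at B3LYP-D3(BJ)/def2-SVP in the gas phase, with geometries and harmonic frequencies of that level; in this class two molecules meet at the saddle point. Zero-point energy is what a molecule's vibrations keep at absolute zero; a barrier takes in its change from starting point to saddle point. This step's correction, +0.9 kcal/mol, is the barrier with zero-point energy, 5.9 kcal/mol, less the electronic barrier, 5.0 kcal/mol. The median of the corrections over 250 counted steps of this class is +1.2 kcal/mol; between +0.9 kcal/mol and +1.6 kcal/mol lie four of five; the step told here lies at the lower end of that range. Add 1.2 kcal/mol to a further step's electronic barrier to estimate its barrier with zero-point energy; of the class's counted steps at least four in five lay within the margin, 0.4 kcal/mol. On this step the rule predicts 6.2 kcal/mol, the calculation finds 5.9 kcal/mol, 0.3 kcal/mol away, inside the margin.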